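The two reactions, the nitro member and then the cyclopropyl member, are `C/[CH:2]=[CH:5]/[CH2:9][O:4]/[CH:1]=[CH:6]\[N+](=O)[O-]>>C[C@H:2]([CH:5]=[CH2:9])[C@H:6]([N+](=O)[O-])[CH:1]=[O:4]` and `C/[CH:2]=[CH:5]/[CH2:9][O:4]/[CH:1]=[CH:6]\C1CC1>>C[C@H:2]([CH:5]=[CH2:9])[C@H:6](C1CC1)[CH:1]=[O:4]`. One class holds both reactions shown: taken from left to right as drawn, either one is a Claisen-type [3,3]-sigmatropic rearrangement of an allyl vinyl or allyl aryl ether, sulfide or amine.

The single change between the two structures is the group on C6: a nitro group in the nitro member, a cyclopropyl group in the cyclopropyl member. On the left-hand side of each reaction stands one open-chain ether. Its oxygen O4 joins two carbons: C9, the methylene end of a chain with a double bond between C5 and C2, and C1, which shares a second double bond with C6. On the right-hand side stands one open-chain aldehyde that also carries a terminal vinyl group. In both members the right-hand side has a new carbon-carbon bond, C6-C2, and has lost the carbon-oxygen bond O4-C9. C1-O4 rises to a double bond, the carbonyl of the aldehyde, and C9-C5 rises to a double bond, that of the vinyl group. C6-C1 drops to a single bond, and so does C5-C2. The changed group sits on C6 on each side, directly on an atom whose bonds change: on the left-hand side C6 is a doubly bonded carbon next to C1, and on the right-hand side it is one end of the new bond, beside the aldehyde carbon C1.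

Only the kind of energy changes; level and medium stay B3LYP-D3(BJ)/def2-SVP and the gas phase; both reaction energies are defined alike: the difference between the reactant and the product, each at its lowest located minimum, with the left-hand side subtracted; reactants and products keep the structures optimised at B3LYP-D3(BJ)/def2-SVP, where their harmonic frequencies are computed as well; a difference of 1.0 kcal/mol or less is too close to call; above that, the lower reaction energy is the more negative or less positive one; each free energy is that of ideal gases at 1 atm and 298.15 K. For the reaction energy in electronic energy the calculation returns -12.6 kcal/mol for the nitro member and -13.4 kcal/mol for the cyclopropyl member, 0.8 kcal/mol from each other: no lower member is named. In free energy the nitro member shows a reaction energy of -14.4 kcal/mol, the cyclopropyl member one of -12.4 kcal/mol, so that the nitro member lies 2.0 kcal/mol lower. The difference, the cyclopropyl member's reaction energy less the nitro member's, is itself a reaction energy: that of a formal exchange, the cyclopropyl member's reaction run forwards and the nitro member's run backwards. Between electronic energy and free energy the shifts in reaction energy are -1.8 kcal/mol for the nitro member, +1.0 kcal/mol for the cyclopropyl member: the difference goes from -0.8 kcal/mol to +2.0 kcal/mol, a change of 2.8 kcal/mol. Within the class (1,477 counted pairs from 1,515 reactions), signs aside, the median is 0.7 kcal/mol for a reaction energy's shift and 0.6 kcal/mol for a difference's change, and 1.2 kcal/mol bounds the change in eight pairs out of ten; a lower member can be named in electronic energy in 1,083 pairs: in free energy the same member is lower in 939, the other in none, and the call is too close in 144; this pair is one of the pairs counted for the class. If a pair is a new one of this class, the difference in electronic energy serves as the estimate in free energy, to within 1.2 kcal/mol eight times out of ten; the ranking is kept in 939 of 1,083 ranked pairs; a difference changes by 0.6 kcal/mol in the median, a reaction energy on its own shifts by 0.7 kcal/mol: more, though not twice as much; the counts compare one setting with the other and give no verdict on the harmonic treatment. This pair's own difference changes by 2.8 kcal/mol between the two settings, outside the rule's 1.2 kcal/mol; the call is too close in electronic energy; in free energy the lower reaction energy belongs to the nitro member.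

How often such an estimate holds was counted on some computed cases of the class; for further cases it may hold less often.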